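Bonds to make and break, by label, start from this drawing: `C=C/[CH:7]=[N+:3](/C)[O-:9].C1[CH:6]=[CH:2]1>>C=C[C@H:7]1[N:3](C)[O:9][C@H:2]2C[C@@H:6]12`. The step drawn here, read from left to right, is a 1,3-dipolar cycloaddition of a nitrone to an alkene. Two bonds form: C7-C6 and O9-C2. No bond breaks outright as drawn. C7-N3 drops to a single bond, and C6-C2 drops to a single bond. N3-O9 is drawn as a single bond on both sides, so the drawing alone gives it no change.

Now the nitrone. C7 carries one hydrogen and a vinyl group, and the carbon-carbon double bond of that vinyl group stands unchanged in the product. N3 carries a methyl group and a positive formal charge, and O9 is the terminal oxygen with the negative formal charge. Across C7-N3, the vinyl group is drawn trans to the methyl group. The nitrone therefore brings C7 and O9 as its two ends, with N3 between them.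

The alkene is cyclopropene, a three-membered ring. C6 and C2 are its two doubly bonded carbons, each with one hydrogen. The third ring atom is a methylene carbon, and it takes part in none of the bond changes.

At the saddle point the reacting atoms form a ring of five atoms, and the transition state is exo.

New in the product is a five-membered ring of C7, N3, O9, C2 and C6, fused along C6-C2 to the three-membered ring. The formal charges are gone, and C7, C2 and C6 are drawn as stereocentres.

Barriers from the separated molecules, in electronic energy, in the gas phase, on geometries optimised at B3LYP-D3(BJ)/def2-SVP. Between B3LYP/def2-SVP and B3LYP-D3(BJ)/def2-SVP this step's barrier moves by -7.3 kcal/mol: from 12.7 kcal/mol to 5.4 kcal/mol. Eight of ten of the 299 steps of its class computed alike show a move between -10.1 kcal/mol and -7.3 kcal/mol, with a median of -8.6 kcal/mol: this step lies at the upper edge of that span. Add the class's median to a barrier at B3LYP/def2-SVP: in eight of ten or more of these steps the sum lay within 1.5 kcal/mol of the barrier at B3LYP-D3(BJ)/def2-SVP; on a next step of the class allow for as much. For this step too the sum came within the allowance: 4.1 kcal/mol, 1.3 kcal/mol from its barrier at B3LYP-D3(BJ)/def2-SVP.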